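Start with the bonds you have to make and break in this reaction: `FC(F)(F)[C:2]#[N+:1][S-:5].FC(F)(F)Oc1cccc([CH:7]=[O:9])c1>>FC(F)(F)Oc1cccc([C@@H:7]2[S:5][N:1]=[C:2](C(F)(F)F)[O:9]2)c1`. Two bonds form, C2-O9 and S5-C7, and no bond breaks. O9-C7 drops to a single bond. C2-N1 is drawn triple in the starting material and double in the ring of the product. As drawn, from left to right, this step is a 1,3-dipolar cycloaddition of a nitrile sulfide to a carbonyl group.

Read the two partners the way you read them at the board. In `FC(F)(F)[C:2]#[N+:1][S-:5]` the carbon C2 carries the trifluoromethyl group and is joined to N1, which bears the formal positive charge. S5 stands at the other end of that chain of three atoms and bears the formal negative charge. In `[O:9]=[CH:7]c1cccc(OC(F)(F)F)c1` the aldehyde carbon C7 stands on a benzene ring, and O9 is the oxygen doubly bonded to it. The same ring carries a trifluoromethoxy group in the meta position.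

Now see what you have to connect. C2 goes to O9, and S5 goes to C7. The product holds a five-membered ring with one sulfur, one nitrogen, one oxygen and two carbons. C7 keeps its hydrogen and its benzene ring, and C2 keeps its trifluoromethyl group.

You need two conventions for the path. The bond orders are of Wiberg's kind, in the IAO basis. Barriers are counted from the complex of the two partners; unless something else is named they are given in electronic energy, in the gas phase, at B3LYP-D3(BJ)/def2-SVP.

Now walk along the path with me, and keep your eye on C2-O9 and S5-C7: 23% into the stretch of the path in which the bonds change, the electronic energy at B3LYP-D3(BJ)/def2-SVP in the gas phase stands at 7.8 kcal/mol above the complex of the two partners; C2-O9 is 2.12 Å long (bond order 0.15), S5-C7 is 2.86 Å long (0.15).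

Where does the transition state lie? The transition state comes at 39% of the stretch of the path in which the bonds change. What do C2-O9 and S5-C7 look like at that point? 39% into the stretch of the path in which the bonds change, the electronic energy at B3LYP-D3(BJ)/def2-SVP in the gas phase stands at 9.8 kcal/mol above the complex of the two partners; C2-O9 is 1.90 Å long (bond order 0.34), S5-C7 is 2.74 Å long (0.28).

How high is the barrier? The climb comes out as a 9.8 kcal/mol barrier in electronic energy above the complex of the two partners at B3LYP-D3(BJ)/def2-SVP in the gas phase. Beside it stands a 10.8 kcal/mol barrier in electronic energy above the complex of the two partners at ωB97M-V/def2-TZVP//B3LYP-D3(BJ)/def2-SVP in the gas phase.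

How far have the bond changes come at the transition state? Judged by how far the bond changes have come at the transition state, 31% on average (under 40% early, over 60% late), the transition state is early; the per cent of the stretch says where it lies on the way, which is another measure. Along the path the bonds change in one stage.

Now look again at C2-O9 and S5-C7, in the ring you drew at the start: 100% into the stretch of the path in which the bonds change, the electronic energy at B3LYP-D3(BJ)/def2-SVP in the gas phase stands at 20.5 kcal/mol below the complex of the two partners; C2-O9 is 1.37 Å long (bond order 1.01), S5-C7 is 2.07 Å long (0.84).

At 100% of that stretch the path is not yet at its end: the energy there lies 4.5 kcal/mol above the minimum at the product end of the path. The calculation gives a -25.0 kcal/mol reaction energy in electronic energy between the minima at the two ends of the path at B3LYP-D3(BJ)/def2-SVP in the gas phase. With the geometries unchanged, a better level, ωB97M-V/def2-TZVP, gives this step a reaction energy of -36.9 kcal/mol.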